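How high is the barrier when these two ketenes join into one ring, and how far does that figure differ from one setting of the calculation to another?

Start with the groups on and next to the reacting atoms in `C[Si](C)(C)[CH:7]=[C:5]=O.CC(C)=[C:8]=[O:6]>>CC(C)=[C:8]1[C@H:7]([Si](C)(C)C)[C:5](=O)[O:6]1`. In the silyl ketene, `C[Si](C)(C)[CH:7]=[C:5]=O`, C7 carries a trimethylsilyl group and one hydrogen. C7 is double-bonded to C5, and C5 is double-bonded to an oxygen that bears no label. In the other ketene, `CC(C)=[C:8]=[O:6]`, C8 stands between O6 and a carbon that carries two methyl groups, and C8 is double-bonded to both of them. So each molecule has one carbon with two double bonds: C5 in the silyl ketene, C8 in the dimethyl ketene.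

Now look at the product, `CC(C)=[C:8]1[O:6][C:5](=O)[C@H:7]1[Si](C)(C)C`. It holds a four-membered ring with one oxygen in it. Going round that ring, you meet C8, C7, C5 and O6. To get there, C7 of the silyl ketene has to meet C8 of the other molecule, so C7-C8 forms. C5 has to meet O6, so C5-O6 forms as well. These two new bonds close the ring. C7-C5 drops to a single bond, and C8-O6 drops to a single bond too.

Two double bonds remain as drawn, both outside the ring. C5 keeps its unlabelled oxygen as a carbonyl group, and C8 keeps its link to the carbon with the two methyl groups. C7 now carries four different substituents: the trimethylsilyl group, the hydrogen, C5 and C8. Every atom of both ketenes ends up in the product, so nothing leaves.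

What, then, does this ring closure cost on the energy path?

Energies are electronic, at B3LYP-D3(BJ)/def2-SVP; the barrier is counted from the complex of the two partners; each number in a solvent rests on single points at the gas-phase geometries and is set against the gas phase; 0.5 kcal/mol or less counts as about the same. For this ring closure the calculation gives a barrier of 23.2 kcal/mol in the gas phase. In acetonitrile the conductor-like model lowers the barrier by 7.3 kcal/mol and SMD lowers it by 7.4 kcal/mol. In toluene the conductor-like model lowers the barrier by 3.9 kcal/mol and SMD lowers it by 3.2 kcal/mol. Of the two solvents in the conductor-like model, acetonitrile gives the lower barrier, by 3.4 kcal/mol. The charges are IAO charges. The labelled atoms are C7 and C5 of the silyl ketene and C8 and O6 of the other ketene, and the bonds that change at them are C7-C8 and C5-O6, which form, and C7-C5 and C8-O6, which drop to single bonds. The labelled atoms bear 0.13 e more charge, whatever its sign, at the transition state than at the reactant end of the path. Take 100 steps computed alike whose labelled atoms bear over 0.10 e more charge, signs aside, at the transition state: acetonitrile in the conductor-like model lowers the barrier in 64 of them, leaves it about the same in 20 and raises it in 16; this step is among the 64 with the lower barrier; in SMD acetonitrile lowers this step's barrier.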